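`[CH:1]#[N+:9][S-:3].C[C:4](C)=[CH:2]CC#N>>C[C:4]1(C)[S:3][N:9]=[CH:1][C@H:2]1CC#N`

`CC[C:1]#[N+:9][S-:3].C[C:4](C)=[CH:2]CC#N>>CC[C:1]1=[N:9][S:3][C:4](C)(C)[C@H:2]1CC#N`

One class holds both reactions shown: taken from left to right as drawn, either one is a 1,3-dipolar cycloaddition of a nitrile sulfide to an alkene.

The hydrogen member and the ethyl member use one and the same alkene, and each ends in a single molecule built on a five-membered ring with one sulfur and one nitrogen in it. On the left-hand side of each stand two molecules. The alkene has a double bond between C2 and C4; C4 bears two methyl groups, and C2 bears a hydrogen and a cyanomethyl chain. Its partner is the nitrile sulfide, an open chain of C1, N9 and S3, with a triple bond C1-N9, a formal plus charge on N9 and a formal minus charge on S3. On the right-hand side, the ring runs S3, N9, C1, C2, C4 and back to S3. Two new bonds stand there that the left-hand side lacks: C1-C2 forms, and S3-C4 forms. C2-C4 drops to a single bond, C1-N9 drops to a double bond, and the formal charges are gone. No bond is lost outright. The one group that changes is a hydrogen in the hydrogen member and an ethyl group in the ethyl member. On both sides of each reaction it is attached directly to C1, an atom whose bonds change.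

Two reaction energies within 1.0 kcal/mol of each other are too close to call; otherwise the more negative one is named as the lower; gas phase and electronic energy are common to the four reaction energies; either member's reaction energy is a difference between the separate, relaxed molecules of the two sides: right-hand side less left-hand side; reactants and products keep the structures optimised at B3LYP-D3(BJ)/def2-SVP, at whichever level their energy is computed.

The hydrogen member's reaction energy at B3LYP/def2-SVP amounts to -35.6 kcal/mol, the ethyl member's to -30.9 kcal/mol: the hydrogen member is lower in reaction energy by 4.7 kcal/mol.

For the reaction energy at B3LYP-D3(BJ)/def2-SVP the calculation returns -45.3 kcal/mol for the hydrogen member and -42.9 kcal/mol for the ethyl member; the two differ by 2.4 kcal/mol, with the hydrogen member the lower.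

Run the ethyl member's reaction forwards and the hydrogen member's backwards, on paper: the energy of that exchange is the ethyl member's reaction energy less the hydrogen member's.

Putting B3LYP-D3(BJ)/def2-SVP in place of B3LYP/def2-SVP shifts the hydrogen member's reaction energy by -9.7 kcal/mol and the ethyl member's by -12.0 kcal/mol; the difference between the two changes by 2.3 kcal/mol, from +4.7 kcal/mol to +2.4 kcal/mol.

The count for this class covers 1,131 pairs built from 621 reactions: the median sizes are 10.1 kcal/mol for the shift of a reaction energy and 0.9 kcal/mol for the change of a difference; in eight pairs out of ten the change stays at 1.9 kcal/mol or less; a lower member can be named at B3LYP/def2-SVP in 879 pairs: at B3LYP-D3(BJ)/def2-SVP the same member is lower in 792, the other in 6, and the call is too close in 81; that count includes this pair.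

Given a further pair from this class, carry the difference at B3LYP/def2-SVP over unchanged; eight times out of ten the difference at B3LYP-D3(BJ)/def2-SVP lies within 1.9 kcal/mol of that; of the 879 ranked pairs the ranking survives in 792; the 0.9 kcal/mol of a difference compares with 10.1 kcal/mol for a reaction energy on its own: at least double; the 1.9 kcal/mol reflects how the differences scatter, not how accurate either level is.

This pair's own difference changes by 2.3 kcal/mol between the two settings, outside the rule's 1.9 kcal/mol; at B3LYP/def2-SVP as at B3LYP-D3(BJ)/def2-SVP, the lower reaction energy belongs to the hydrogen member.

How often such an estimate holds was counted on some computed cases of the class; for further cases it may hold less often.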